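`C/[C:9](N)=[CH:6]/[N:5]=[C:3](\C)N`

An amino group and a methyl group sit on C9, and another amino group and methyl group sit on C3, at the two ends of the open chain in this reaction: `C/[C:9](N)=[CH:6]/[N:5]=[C:3](\C)N>>C[C:9]1(N)[CH:6]=[N:5][C:3]1(C)N`. The class of this step gathers steps that start from one molecule, drawn from a public data set and recomputed at one level, in each of which, as here, a carbon-carbon bond forms, a carbon-nitrogen single bond becomes a double bond, a carbon-carbon double bond becomes a single bond and a carbon-nitrogen double bond becomes a single bond. The sorting looks at the changing bonds and at which of them share an atom, at nothing beyond in the molecule; the members hold up to 10 non-hydrogen atoms. The reactant is a neutral open chain with the reacting atoms C9, C6, N5 and C3 in a row, and it has no ring. C9 is joined to C6 by a double bond, C6 to N5 by a single bond, and N5 to C3 by a double bond. C6 bears one hydrogen, and N5 bears no hydrogen and no group beyond its neighbours C6 and C3. The two end carbons, C9 and C3, are the pair that must bond to each other. C3-C9 forms. C9-C6 drops to a single bond, C6-N5 rises to a double bond, and C3-N5 drops to a single bond. At the saddle point the reacting atoms form a ring of four atoms. The product is a four-membered ring closed by the new C3-C9 bond, with C6-N5 as its one double bond, and C3 and C9 each now bear four single bonds, to a methyl group, an amino group and two ring atoms. The two barriers told here count from the minimum at the reactant end of the path; in this class one molecule passes through the saddle point; all at B3LYP-D3(BJ)/def2-SVP in the gas phase, the geometries and harmonic frequencies too. The energy that vibrations keep at absolute zero, the zero-point energy, differs between starting point and saddle point: that difference is added to the electronic barrier. This step's barrier: 51.8 kcal/mol in electronic energy, 50.0 kcal/mol with zero-point energy; the correction is -1.8 kcal/mol. 190 steps counted for the class: a median correction of -0.9 kcal/mol, four in five between -1.7 kcal/mol and -0.4 kcal/mol; this step's correction lies under that range. A margin of 0.8 kcal/mol around the electronic barrier less 0.9 kcal/mol took in at least four in five of these steps: keep it for a further step. Here: 50.9 kcal/mol with the median correction, 50.0 kcal/mol by the calculation: 0.9 kcal/mol apart, outside the margin.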